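The cyclopropyl member, as drawn: `COC[NH2+:7][BH3-:4].C1CC1[CH:9]=[O:8]>>COC[NH:7][BH2:4].C1CC1[CH2:9][OH:8]`. The methoxymethyl member, as drawn: `COC[NH2+:7][BH3-:4].COC[CH:9]=[O:8]>>COC[NH:7][BH2:4].COC[CH2:9][OH:8]`. The pair shown is made of two reactions of a single class: from left to right as drawn, a transfer of two hydrogens from an amine borane to a carbonyl group each time.

Same in both: the left-hand side pairs the amine borane `[BH3-:4][NH2+:7]COC` with an aldehyde, and the right-hand side pairs `[BH2:4][NH:7]COC` with an alcohol. On the amine borane, H7 is bonded to N7 and H4 to B4, with a positive formal charge on N7 and a negative one on B4. In the aldehyde, C9 is doubly bonded to O8. The aldehyde is `[O:8]=[CH:9]C1CC1` in the cyclopropyl member and `COC[CH:9]=[O:8]` in the methoxymethyl member; the alcohol is `[OH:8][CH2:9]C1CC1` and `COC[CH2:9][OH:8]`, in that order. Bond changes, identical for both members: the right-hand side has H7-O8 and H4-C9, and H7-N7 and B4-H4 are gone. C9-O8 drops to a single bond. The formal charges on N7 and B4 are gone too. The one changed group is the substituent on C9: a three-membered carbon ring, bonded through a ring carbon, in the cyclopropyl member; a methylene carbon carrying a methoxy oxygen in the methoxymethyl member. That group stands directly on C9 on both sides of each reaction, in the molecule that carries O8, with N7 and B4 in the other molecule.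

Reactants and products keep the structures optimised at B3LYP-D3(BJ)/def2-SVP, at whichever level their energy is computed; the four reaction energies are electronic energies, computed for the gas phase; both reaction energies are defined alike: the difference between the separate, relaxed molecules of the two sides, with the left-hand side subtracted; reaction energies are ranked with their signs, the more negative being the lower, and not ranked at 1.0 kcal/mol or less apart. For the reaction energy at M06-2X/def2-TZVP the calculation returns -22.4 kcal/mol for the cyclopropyl member and -29.5 kcal/mol for the methoxymethyl member; the methoxymethyl member's reaction energy is the lower of the two, by 7.1 kcal/mol. The reaction energies at ωB97M-V/def2-TZVP are -20.3 kcal/mol (the cyclopropyl member) and -27.0 kcal/mol (the methoxymethyl member), so that the methoxymethyl member lies 6.7 kcal/mol lower. Subtracting the cyclopropyl member's reaction energy from the methoxymethyl member's gives the energy of a formal exchange: the methoxymethyl member's reaction forwards, the cyclopropyl member's backwards. The shifts from M06-2X/def2-TZVP to ωB97M-V/def2-TZVP are +2.1 kcal/mol (the cyclopropyl member) and +2.5 kcal/mol (the methoxymethyl member); the difference between the two changes by 0.4 kcal/mol, from -7.1 kcal/mol to -6.7 kcal/mol. In this class, where 271 pairs of 249 reactions are counted, signs aside, the median is 2.3 kcal/mol for a reaction energy's shift and 0.1 kcal/mol for a difference's change, and 0.3 kcal/mol bounds the change in eight pairs out of ten; a lower member is named at M06-2X/def2-TZVP in 196 pairs; at ωB97M-V/def2-TZVP that member stays lower in 191, gives way in none, and the call is too close in 5; this pair was itself counted. Looking ahead to the next pair of this class, take the difference as it stands at M06-2X/def2-TZVP and use that value at ωB97M-V/def2-TZVP: eight pairs out of ten stay within 0.3 kcal/mol; of the 196 ranked pairs the ranking survives in 191; for a single reaction energy the median shift is 2.3 kcal/mol, two times the difference's 0.1 kcal/mol or more; the counts compare one setting with the other and give no verdict on either level. Carried over unchanged, this pair's difference would be off by 0.4 kcal/mol, outside the 0.3 kcal/mol allowed; the ranking is the same both times: the methoxymethyl member lies lower at M06-2X/def2-TZVP and at ωB97M-V/def2-TZVP.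

How often such an estimate holds was counted on some computed cases of the class; for further cases it may hold less often.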